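In `C[C:9](=O)[C@:6]1(C)[CH:2]=[CH:7][C:8](C(=O)C(F)(F)F)=[CH:1]1>>C[C:9](=O)[C@@H:1]1[C:6](C)=[CH:2][CH:7]=[C:8]1C(=O)C(F)(F)F` one bond has to be made and one broken. C9-C1 forms. C9-C6 breaks. The step drawn here, read from left to right, is a [1,5]-sigmatropic shift of an acyl group around a cyclopentadiene ring. The reactant's ring consists of five carbon atoms, C6, C2, C7, C8 and C1, and C6 is its one saturated member. C6 bears a methyl group and an acetyl group, carries no hydrogen and is a stereocentre. C9 is the carbonyl carbon of that acetyl group, and the group's own methyl and oxygen stay as drawn throughout. C1 is the direct ring neighbour of C6 and bears one hydrogen, as do C2 and C7. C8 bears the trifluoroacetyl group, and the bonds within that group stay as drawn. The two ring double bonds of the reactant are C7-C2 and C1-C8; they make up a diene with C2 and C1 at its ends and C8 at an inner position. The ring bonds change in the same step: C6-C2 rises to a double bond, C8-C7 rises to a double bond, C1-C8 drops to a single bond and C7-C2 drops to a single bond. In the product the saturated ring member is C1, which bears its hydrogen and the acetyl group and is a stereocentre. The new diene has C6 at one end, bearing the methyl group, and C8 at the other, bearing the trifluoroacetyl group. The two carbonyl substituents, on ring atoms separated by C1 in the reactant, now stand on the adjacent ring atoms C1 and C8. Barriers from the reactant at its lowest located minimum, in electronic energy, in the gas phase, on geometries optimised at B3LYP-D3(BJ)/def2-SVP. At M06-2X/def2-TZVP this step's barrier is 23.1 kcal/mol, at ωB97M-V/def2-TZVP 24.6 kcal/mol: a move by +1.5 kcal/mol. The class's own record, 136 steps computed alike: a median move of +1.6 kcal/mol, eight of ten from +1.2 kcal/mol to +1.9 kcal/mol: this step lies inside that span. What to allow for on a next step of this class computed alike: 0.4 kcal/mol around the barrier at M06-2X/def2-TZVP with the class's median added, as in eight of ten or more of these steps. For this step too the sum came within the allowance: 24.7 kcal/mol, 0.1 kcal/mol from its barrier at ωB97M-V/def2-TZVP; with nothing added the two barriers lie 1.5 kcal/mol apart; this step is itself among the 136 steps counted.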